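Two methyl groups and a pyridine ring sit on the reacting atoms of `C[C:5]#[N+:9][N-:7]/[C:3](C)=[N:2]/c1cccnc1>>C[c:5]1[n:9][n:7][c:3](C)[n:2]1-c1cccnc1`. As drawn, from left to right, this step is a ring closure of an N-imidoyl nitrile imine to a 4H-1,2,4-triazole. The open chain of the reactant runs through five atoms: C5, N9, N7, C3 and N2. C5 carries one methyl group and is triply bonded to N9, which bears the formal positive charge. N9 is singly bonded to N7, which bears the formal negative charge. N7 is joined to C3, the second carbon with a methyl group, and C3 is doubly bonded to N2. The other substituent on N2 is the pyridine ring, attached through a ring carbon meta to the ring nitrogen. The ends of the chain, C5 and N2, become bonded: C5-N2 forms. In the same step, N7-C3 rises to a double bond, C3-N2 drops to a single bond, and C5-N9 drops from a triple to a double bond. The product is a neutral five-membered ring in which N2 bears C5, C3 and the pyridine ring. The two barriers are taken from the reactant at its lowest located minimum; one level serves throughout, B3LYP-D3(BJ)/def2-SVP in the gas phase, for geometries and harmonic frequencies too; in this class one molecule passes through the saddle point. No vibration is ever at rest; what all of them keep at absolute zero is the zero-point energy, and its change enters the barrier. This step's barrier goes from 5.3 kcal/mol in electronic energy to 4.8 kcal/mol with zero-point energy: by -0.5 kcal/mol. Over 33 counted steps of the class: a median correction of -0.5 kcal/mol, -0.7 kcal/mol to -0.4 kcal/mol for four in five; this step's correction lies inside that range. The rule to carry over: electronic barrier less 0.5 kcal/mol gives the barrier with zero-point energy, within 0.2 kcal/mol for at least four in five counted steps. Applied here the rule yields 4.8 kcal/mol, the calculation 4.8 kcal/mol; that leaves 0.0 kcal/mol, which is inside the margin.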